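I start with what is drawn. One partner is `[cH:3]1[cH:1][cH:8]o[cH:9]1`, a five-membered ring with one oxygen. C8 and C9 are the ring carbons next to that oxygen, and C1 and C3 lie between them. The other partner is `CO/[CH:7]=[CH:5]/C=O`. Its double bond is C7-C5. C7 bears the methoxy group. C5 bears the formyl group. The product is `CO[C@@H:7]1[C@@H:5](C=O)[C@@H:9]2[CH:3]=[CH:1][C@H:8]1O2`. I read the changes off the drawings. C8-C7 forms. C9-C5 forms. C8-C1 drops to a single bond, C3-C9 drops to a single bond, and so does C7-C5. C1-C3 rises to a double bond. The reacting atoms make a ring of six at the transition state, which is exo, with the formyl group s-cis to the C7-C5 double bond.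

How high is the climb? The forecaster reasoned that the five-membered ring would be a poor four-carbon partner, since it should give up its cyclic stabilisation as the bonds close. It thought that the methoxy group would dampen what the formyl group does for the double bond. It expected nothing further to help in this orientation. For the reaction energy, the forecaster argued that turning two pi bonds into two sigma bonds should release energy, but that the lost ring stabilisation and the bicyclic frame would take back part of it.

Now I need numbers, and first a convention: unless something else is named, an energy here is an electronic energy at ωB97M-V/def2-TZVP on geometries from B3LYP-D3(BJ)/def2-SVP in the gas phase, and a barrier is counted from the separated molecules. For this saddle point the calculation finds a barrier of 28.5 kcal/mol in electronic energy above the separated molecules at ωB97M-V/def2-TZVP//B3LYP-D3(BJ)/def2-SVP in the gas phase. On the climb, the blind forecast of 22.0 kcal/mol for the barrier in electronic energy above the separated molecules at ωB97M-V/def2-TZVP//B3LYP-D3(BJ)/def2-SVP in the gas phase came out 6.5 kcal/mol too low. Across the step I get a -4.4 kcal/mol reaction energy in electronic energy between the separate, relaxed molecules of the two sides at ωB97M-V/def2-TZVP//B3LYP-D3(BJ)/def2-SVP in the gas phase. The blind forecast of -7.0 kcal/mol for the reaction energy in electronic energy between the separate, relaxed molecules of the two sides at ωB97M-V/def2-TZVP//B3LYP-D3(BJ)/def2-SVP in the gas phase came out 2.6 kcal/mol too low.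

Next I keep the geometries and change the level: with the saddle point and the minima on both sides kept as optimised at B3LYP-D3(BJ)/def2-SVP, the barrier in electronic energy above the separated molecules in the gas phase comes to 25.2 kcal/mol at B3LYP-D3(BJ)/def2-SVP, 24.4 kcal/mol at M06-2X/6-31G(d), 21.3 kcal/mol at PBE0-D3(BJ)/def2-SVP, 30.7 kcal/mol at ωB97X-D/def2-TZVP and 28.5 kcal/mol at ωB97M-V/def2-TZVP. I take the shifts one at a time. In electronic energy in the gas phase, the change from B3LYP-D3(BJ)/def2-SVP to M06-2X/6-31G(d)//B3LYP-D3(BJ)/def2-SVP moves the barrier, counted from the separated molecules, by 0.8 kcal/mol, which counts as about the same. In electronic energy in the gas phase, the change from B3LYP-D3(BJ)/def2-SVP to PBE0-D3(BJ)/def2-SVP//B3LYP-D3(BJ)/def2-SVP lowers the barrier, counted from the separated molecules, by 3.9 kcal/mol. In electronic energy in the gas phase, the change from B3LYP-D3(BJ)/def2-SVP to ωB97X-D/def2-TZVP//B3LYP-D3(BJ)/def2-SVP raises the barrier, counted from the separated molecules, by 5.4 kcal/mol.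

The medium comes at the end. Going from the gas phase to a conductor-like polarizable continuum model of toluene at B3LYP-D3(BJ)/def2-SVP, in electronic energy, moves the barrier, counted from the separated molecules, by 0.0 kcal/mol, which counts as about the same. Going from the gas phase to the SMD (solvation model based on density) continuum model of toluene at B3LYP-D3(BJ)/def2-SVP, in electronic energy, moves the barrier, counted from the separated molecules, by 0.0 kcal/mol, which counts as about the same. Going from the gas phase to a conductor-like polarizable continuum model of acetonitrile at B3LYP-D3(BJ)/def2-SVP, in electronic energy, moves the barrier, counted from the separated molecules, by 0.1 kcal/mol, which counts as about the same. Going from the gas phase to the SMD (solvation model based on density) continuum model of acetonitrile at B3LYP-D3(BJ)/def2-SVP, in electronic energy, moves the barrier, counted from the separated molecules, by 0.4 kcal/mol, which counts as about the same.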